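Let me take the step exactly as drawn: `[BH3-:9][NH3+:6].FC(F)[C:7](C1CCCC1)=[O:5]>>[BH2:9][NH2:6].FC(F)[C@H:7](C1CCCC1)[OH:5]`. The forecaster reasoned that the difluoromethyl group would make C7 more electrophilic and O5 less basic.

I stop there and read the drawing itself. The step drawn here, read from left to right, is a transfer of two hydrogens from an amine borane to a carbonyl group. Partner A is `[BH3-:9][NH3+:6]`, which bears H9, H6, N6 and B9, and partner B is `[O:5]=[C:7](C(F)F)C1CCCC1`, which bears O5 and C7. H9 is bonded to B9, and H6 is bonded to N6. C7 carries O5, the difluoromethyl group and a cyclopentyl ring of five carbons. Two bonds form, H9-C7 and H6-O5. Two break, B9-H9 and H6-N6. I will track those four.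

I return to the reasoning from the structures. The forecaster reasoned that the transfer of H9 to C7 would lead. It reasoned that the transfer of H6 to the less basic O5 would lag. The forecaster pictured negative charge on O5 drawing H6 across from N6. The forecaster expected H9-C7 to have an intermediate length at the transition state. It expected H6-N6 to be stretched only in part, since H6 would trail. The forecaster argued that bringing two molecules together would cost entropy and lift the barrier. It argued that the fluorinated group should lower the barrier against an unactivated ketone. The forecaster concluded that the transition state would be central.

Now the calculation, one bond at a time. I begin with the hydrogen arriving on carbon. The product end has an H9-C7 distance of 1.11 Å at the product end of the path. The optimised transition state has an H9-C7 distance of 1.41 Å at the transition state. The forecast of 1.45 Å for H9-C7 is 0.04 Å longer than the calculated value and counts as a hit.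

Now the other hydrogen, the one leaving nitrogen. The path starts with an H6-N6 distance of 1.03 Å at the reactant end of the path. The computed transition state has an H6-N6 distance of 1.12 Å at the transition state. The forecast of 1.20 Å for H6-N6 is 0.08 Å longer than the calculated value and counts as a hit.

Two changing bonds remain, and I take them in turn. Boron's hold on H9 starts from a B9-H9 distance of 1.23 Å at the reactant end of the path. The transition state has a B9-H9 distance of 1.36 Å at the transition state. The same structure also holds an H6-O5 distance of 1.42 Å, and the path ends with an H6-O5 distance of 0.97 Å at the product end of the path.

Distances are settled, so I move to the electrons. By bond order is meant the Wiberg bond order in the IAO basis, by charge the IAO charge, at B3LYP-D3(BJ)/def2-SVP. The bond order of B9-H9 at the transition state, 0.53, is smaller than that of H6-N6, 0.64. The bond order of H9-C7 at the transition state, 0.39, is larger than that of H6-O5, 0.25. Two further bonds belong here, the one between carbon and oxygen and the one between boron and nitrogen. The calculation has a C7-O5 bond order of 1.38 at the transition state and a B9-N6 bond order of 0.90.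

How far has each changing bond come? H9-C7 stands at 42% of its change in bond order, and B9-H9 stands at 45% of its change in bond order. H6-O5 stands at 27% of its change in bond order, and H6-N6 stands at 26% of its change in bond order. The four forming and breaking bonds have made 35% of their change in bond order on average. The blind forecast that the transition state would be central does not hold: this is an early transition state. Does the path stop anywhere on the way? The path has a single stage.

Next I follow the charge between the molecules. Partner A has given up 0.28 e of charge at the transition state, and partner B has taken up 0.28 e of charge at the transition state. For the carbonyl oxygen I set side by side O5 with a charge of -0.40 e at the reactant end of the path and O5 with a charge of -0.55 e at the transition state. For boron I have B9 with a charge of -0.34 e at the reactant end of the path and B9 with a charge of -0.16 e at the transition state. Which pair of frontier orbitals lies closer? The gap from the HOMO of partner A to the LUMO of partner B at B3LYP-D3(BJ)/def2-SVP, 6.0 eV, is smaller than the gap from the HOMO of partner B to the LUMO of partner A at B3LYP-D3(BJ)/def2-SVP, 7.5 eV.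

Only the energies are left, and I fix their convention now. Unless something else is named, an energy here is a free energy (harmonic, 1 atm) at ωB97M-V/def2-TZVP on geometries from B3LYP-D3(BJ)/def2-SVP in the gas phase, and a barrier is counted from the separated molecules. Pulling each partner into its shape at the transition state has a price. The electronic distortion energy of partner A at B3LYP-D3(BJ)/def2-SVP in the gas phase, 16.5 kcal/mol, and that of partner B, 15.8 kcal/mol, are about the same. Between the partners the calculation has an electronic interaction energy of -37.2 kcal/mol between the two distorted partners at the transition state at B3LYP-D3(BJ)/def2-SVP in the gas phase. For the step from end to end it gives a reaction energy of -24.7 kcal/mol in free energy (harmonic, 1 atm) between the separate, relaxed molecules of the two sides at ωB97M-V/def2-TZVP//B3LYP-D3(BJ)/def2-SVP in the gas phase. That leaves the climb itself, and I arrive at a 12.3 kcal/mol barrier in free energy (harmonic, 1 atm) above the separated molecules at ωB97M-V/def2-TZVP//B3LYP-D3(BJ)/def2-SVP in the gas phase. The blind forecast of 23.0 kcal/mol for the barrier in free energy (harmonic, 1 atm) above the separated molecules at ωB97M-V/def2-TZVP//B3LYP-D3(BJ)/def2-SVP in the gas phase lies 10.7 kcal/mol over the calculated value.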